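Begin with the ring of five reacting atoms at the saddle point, and to find them you need the reaction as drawn: `CC(=O)[CH:5]=[N+:3]=[N-:8].CS(=O)(=O)[C:4](C)=[CH2:7]>>CC(=O)[C@@H:5]1[N:3]=[N:8][C@@:4](C)(S(C)(=O)=O)[CH2:7]1`. Walk round that ring: C5, N3, N8, C4, C7, and back to C5. Three of these atoms, C5, N3 and N8, come from one molecule, and two, C4 and C7, come from the other.

What does the first molecule bring? In `CC(=O)[CH:5]=[N+:3]=[N-:8]`, C5 carries a hydrogen and an acetyl group and is doubly bonded to N3, and N3 is doubly bonded to the terminal N8. As drawn, N3 bears a formal plus charge and N8 a formal minus charge. And the second? In `[CH2:7]=[C:4](C)S(C)(=O)=O`, C4 carries a methyl group and a methylsulfonyl group and is doubly bonded to the methylene end, C7.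

Which ends meet? Read the labels on the right of the arrow. C5-C7 forms and N8-C4 forms, two new bonds in the same step. C5-N3 drops to a single bond, and C7-C4 drops to a single bond. N3-N8 is drawn as a double bond on both sides of the arrow. So C4, the carbon with the two groups, ends up on nitrogen, and C7, the methylene end, ends up on carbon.

What do you hold at the end? The product `CC(=O)[C@H:5]1[CH2:7][C@:4](C)(S(C)(=O)=O)[N:8]=[N:3]1` contains a ring of five atoms, two nitrogens and three carbons, with no formal charge anywhere. Does anything leave? Nothing does: every atom of the two molecules stands in the product. The acetyl group stays on C5, the methyl and methylsulfonyl groups stay on C4, and C5 and C4 are both stereocentres as drawn.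

How high is the barrier to this step?

Energies are electronic, at B3LYP-D3(BJ)/def2-SVP; the barrier is counted from the complex of the two partners; each number in a solvent rests on single points at the gas-phase geometries and is set against the gas phase; 0.5 kcal/mol or less counts as about the same. The calculation gives a barrier of 21.5 kcal/mol in the gas phase for this step. With the conductor-like model, acetonitrile lowers the barrier by 2.4 kcal/mol; toluene lowers it by 1.2 kcal/mol. With SMD, acetonitrile lowers the barrier by 3.3 kcal/mol; toluene lowers it by 1.8 kcal/mol. Between the conductor-like model and SMD the barrier differs most for acetonitrile: by 0.9 kcal/mol, SMD's being the lower. By charge is meant the IAO charge. The labelled atoms are C5, N3 and N8 of the diazo unit and C4 and C7 of the carbon-carbon double bond; at them C5-C7 and N8-C4 form, and C5-N3 and C7-C4 each drop to a single bond. At the transition state the labelled atoms bear 0.22 e less charge, signs aside, than at the reactant end of the path. Take 100 steps computed alike whose labelled atoms bear over 0.10 e less charge, signs aside, at the transition state: acetonitrile in the conductor-like model lowers the barrier in 31 of them, leaves it about the same in 36 and raises it in 33; this step is among the 31 with the lower barrier; in SMD acetonitrile lowers this step's barrier.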